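Look at `n1c2[nH]cc(C#N)[c:6]2[c:1]([n:4]c1OC)-[c:5]1[c:2]([CH3:3])cc(F)c[cH:7]1`, compound P, and begin at its methoxy group. Step from the ring carbon that holds it across N4 and you stand on C1 of a pyrimidine. A pyrrole is fused to that pyrimidine, with a hydrogen on the pyrrole nitrogen and a cyano group on the carbon bonded to C6. C1 is bonded to C5 of a benzene ring, which holds fluorine opposite C5. Of the four atoms beside the axis of compound P, C6 belongs to a fused ring, N4 is bare, C2 bears a methyl group and C7 bears a hydrogen.

A neural network potential named OrbMol v2 produced geometries and energies. Now go to `[cH:11]1[nH]c2nccc[c:8]2[c:9]1-[c:15]1[s:10]c2c(cc(Cl)cc2)[c:12]1[CH3:14]`, compound Q, and begin at the chlorine on its benzene ring. That benzene ring is fused to a thiophene, and a walk round the thiophene brings you to C15. C15 is bonded to C9 of a pyrrole, which is fused to a pyridine, and the pyrrole nitrogen holds a hydrogen and is bonded to C11. Next to the axis of compound Q, C12 bears a methyl group, S10 is bare, C8 belongs to a fused ring and C11 bears a hydrogen.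

Then take `[c:18]1([n:19]c(c(c2cccc[c:21]21)N(CCC)CCC)C)-[c:22]1[c:17]([CH3:16])cc(c[cH:20]1)Cl`, compound R, and begin at the ends of the two propyl groups. Both chains meet on an amine nitrogen, which sits on an isoquinoline. Pass the ring carbon with its methyl group, cross N19, and you reach C18, bonded to C22 of a benzene ring with chlorine opposite C22. Next to the axis of compound R, C21 belongs to a fused ring, N19 is bare, C17 bears a methyl group and C20 bears a hydrogen.

What happens along these bonds? In each the step is a biaryl-type turn through the plane. Put your finger on the axis of each drawing and turn one ring against the other.

Begin the turn with the pyrimidine. Going through the plane brings C2 of compound P past N4 and C7 past C6. The angle between the two ring planes of compound P goes from about 50° at the outset to 0° at the top and to about 50° at the finish. At the top, where C2 of compound P meets N4, H3···N4 is down to 2.48 Å.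

Next comes the thiophene. Going through the plane brings C12 of compound Q past C11 and S10 past C8. The twist about C15-C9 of compound Q moves from about 45° through 0° at the top to about 50°. At the top, where C12 of compound Q meets C11, H14···H11 is down to 2.18 Å.

Last comes the isoquinoline. At the top C17 of compound R faces N19 and C20 faces C21. The twist of one ring against the other of compound R is about 65° at the outset, 11° at the top and about 65° at the finish. At the top, where C17 of compound R meets N19, H16···N19 is down to 2.42 Å.

How do the three barriers rank? Numbers mean gas-phase electronic energy, measured from the first minimum. You read a barrier of 7.4 kcal/mol for compound P and a 2.3 kcal/mol barrier for compound Q. The third drawing gives a climb of 15.4 kcal/mol to the saddle point for compound R. A single starting conformer stands behind each barrier.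

Now compare the two ends of each path. The end of compound P lies at 0.0 kcal/mol against the start, which counts as level. The end minus the start of compound Q is 0.0 kcal/mol, too little to call one the lower. End minus start of compound R is 0.0 kcal/mol, too little to call one the lower. One way over the top was located per molecule, and more may exist.

Set the three side by side. Ranked by rising barrier: compound Q, compound P, compound R. Read that order with the whole drawings in view. The molecules differ in more than the groups next to the axis.

What stands behind the energies? The potential was built to copy ωB97M-V/def2-TZVPD.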